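Two methyl groups on one ketene and two chlorine atoms on the other are the substituents in `CC(C)=[C:2]=[O:6].O=[C:8]=[C:3](Cl)Cl>>CC(C)=[C:2]1[O:6][C:8](=O)[C:3]1(Cl)Cl`. The chlorine atoms stand on C3 itself, a reacting atom. The methyl groups stand on the unlabelled carbon next to C2, one bond away from that reacting atom. No hydrogen stands on C2, O6, C8 or C3.

As drawn, from left to right, this step is a [2+2] cycloaddition of two ketenes to a 4-alkylidene beta-lactone (the diketene type).

In the left-hand ketene, C2 is the central carbon of the chain: it carries a double bond to O6 and a double bond to the carbon with the two methyl groups. In the right-hand ketene, C8 is the central carbon, with a double bond to C3 and a double bond to an oxygen atom that has no label, and C3 is the end of the chain.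

Two bonds form in this step. C3-C2 forms between the chlorine-bearing carbon of one ketene and the central carbon of the other. C8-O6 forms between the central carbon of the chlorine-bearing ketene and the oxygen of the methyl-bearing ketene. Two other bonds change their order, and the atoms they join stay joined: C3-C8 drops to a single bond, and C2-O6 drops to a single bond.

The product holds a four-membered ring. Going round it, C2 is joined to O6, O6 to C8, C8 to C3, and C3 back to C2. Outside the ring, C2 keeps its double bond to the carbon with the two methyl groups, C8 keeps its double bond to the unlabelled oxygen, and C3 keeps its two chlorine atoms. O6, the end of a ketene chain in the reactant, is now the ring oxygen between C2 and C8, so C8 carries two oxygen atoms. On the new C3-C2 bond, the chlorine atoms stand at one end and the carbon with the two methyl groups stands next to the other.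

At B3LYP-D3(BJ)/def2-SVP in the gas phase: electronic energies, counted from the complex of the two partners; a bond's progress is the share made of its change in Wiberg bond order between the path's two ends. The barrier comes to 29.6 kcal/mol, the reaction energy to -34.4 kcal/mol. At the saddle point C3-C2 measures 2.12 Å (bond order 0.33) and C8-O6 measures 2.04 Å (bond order 0.24). 28%: so far, on the mean, the two forming bonds have come at the saddle point; over 251 steps of the class, computed alike, the median is 33%, and the middle eight tenths run from 26% to 44%: this step lies inside that span. Of these steps the half with a reaction energy of -30.8 kcal/mol or under has its saddle points at a median of 28%, the other half at 39%: in this class the bonds have come less far at the saddle points of the more downhill steps; this step is of the more downhill half. Over 87 classes computed alike the classes' saddle points lie at a median of 27% in the most downhill third of the classes, by their median reaction energies (-107.9 kcal/mol to -31.5 kcal/mol), of 39% in the middle third and of 51% in the third at the uphill end (-9.5 kcal/mol to +39.7 kcal/mol); this step's class, at -30.8 kcal/mol, stands in the middle third; for related steps textbooks know this direction, the more downhill the earlier the saddle point, as the Hammond postulate. In 97 of every 100 steps of this step's class the bond that stands in C3-C2's place is further along at the saddle point than the one in C8-O6's, in 0 the other way round; in 3 the two are level or no call can be made; for this step no call can be made. A next step of this step's class has 11 points to allow for around the class's median: eight of ten or more of its steps keep within that; less far the more downhill that next step is.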